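`C/[C:1](O)=[CH:2]/[N:8]=[CH:5]/C`

Ring of four atoms at the transition state: C1, C2, N8 and C5. The open chain `C/[C:1](O)=[CH:2]/[N:8]=[CH:5]/C` closes on itself to give `C[CH:5]1[N:8]=[CH:2][C:1]1(C)O`. C1-C5 forms, C1-C2 drops to a single bond, C2-N8 rises to a double bond, and C5-N8 drops to a single bond.

The partner reaction starts from `C/[CH:5]=[N:8]/[CH:2]=[C:1](/N)O` and ends at `C[CH:5]1[N:8]=[CH:2][C:1]1(N)O`. Same chain, same ring, one swap: the methyl group on C1 is replaced by an amino group, and the hydroxyl group stays where it is. Worth noting where the swap sits. C1 is itself a reacting atom: it takes on the new bond to C5, and its bond to C2 drops to a single bond. The swapped group is therefore attached directly to an atom that gains a bond.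

Open questions for later me: what does the swap do to the barrier, how long is the new bond at each saddle point, and where does each step end?

Convention for these notes: energies are given in electronic energy at ωB97M-V/def2-TZVP//B3LYP-D3(BJ)/def2-SVP in the gas phase, unless something else is named, and a barrier is counted from the minimum at the reactant end of the path.

Barrier now. From the methyl member to the amino member the barrier in electronic energy above the minimum at the reactant end of the path at ωB97M-V/def2-TZVP//B3LYP-D3(BJ)/def2-SVP in the gas phase goes down by 6.7 kcal/mol, from 47.8 kcal/mol to 41.1 kcal/mol.

On to the two transition states. The swap stands on C1. The bond to ask about is the one C1 is making, C1-C5. In the optimised structures, C1-C5 at the transition state of the methyl member, 2.16 Å, and that bond at the transition state of the amino member, 2.14 Å, are about the same.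

Then the whole set of bond changes: how far along the path does each saddle point sit? For this question, the bond orders are of Wiberg's kind, in the IAO basis, at B3LYP-D3(BJ)/def2-SVP, and the transition state is central in both members.

Now the far end of the path. Both products carry a four-membered ring, with C2-N8 as the double bond and C1 a saturated carbon holding the hydroxyl group, the swapped group, C2 and C5. In the calculation, the reaction energy in electronic energy between the minima at the two ends of the path at ωB97M-V/def2-TZVP//B3LYP-D3(BJ)/def2-SVP in the gas phase for the methyl member, 7.5 kcal/mol, is lower than that for the amino member, 9.4 kcal/mol.

One further pair of barriers to keep beside those two. The methyl member has a barrier for the methyl member of 48.8 kcal/mol in electronic energy above the minimum at the reactant end of the path at B3LYP-D3(BJ)/def2-SVP in the gas phase. The amino member has a barrier for the amino member of 43.8 kcal/mol in electronic energy above the minimum at the reactant end of the path at B3LYP-D3(BJ)/def2-SVP in the gas phase.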